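Notes to self on the nitrone plus acrylate step. The forecaster saw the drawn structures, the list of bonds that change, the level and the medium. It saw no energy, no distance and no bond order from the calculation.

The whole step is `C=CC[N+:1](=[CH2:6])[O-:8].COC(=O)[CH:7]=[CH2:4]>>C=CC[N:1]1[CH2:6][C@H:7](C(=O)OC)[CH2:4][O:8]1`. To fix the names, partner A is `C=CC[N+:1](=[CH2:6])[O-:8]`, which bears N1, C6 and O8, and partner B is `[CH2:4]=[CH:7]C(=O)OC`, which bears C4 and C7. Reading the drawing: C6 and O8 both sit on N1, and N1 also carries the allyl group. C7 carries the ester group, and C4 is the methylene end of the alkene. C6-C7 forms and O8-C4 forms, so a ring of five atoms closes, made of N1, C6, C7, C4 and O8. The shape given for the saddle point is endo, with the ester carbonyl group s-cis to the C4-C7 double bond.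

Now the forecast, in short. The forecaster reasoned that the ester group pulls down the empty orbital of the alkene and puts its main lobe on C4. It thought that the filled orbital of the nitrone has its main lobe on O8. The O8-C4 contact should therefore be the tighter of the two at the transition state, and C6-C7 was expected to stay the longer one. For the barrier, the forecaster argued that an unsubstituted dipole carbon and an ester on the alkene would make the climb an easy one for a cycloaddition. The forecaster judged that both new bonds would still be long and that the reactants would be only mildly distorted, so it expected an early transition state.

On to the geometry of the optimised saddle point. It has a single imaginary frequency of 393i cm-1, and the path runs in one stage. For the carbon-carbon contact the optimised structure has a C6-C7 distance of 2.23 Å at the transition state. The forecast of 2.30 Å for C6-C7 is 0.07 Å longer than the calculated value and counts as a hit. The carbon-oxygen contact comes with an O8-C4 distance of 1.94 Å. As for that second length, the forecast of 2.05 Å for O8-C4 is 0.11 Å longer than the calculated value and counts as a hit. For reference, the ring ends up with a C6-C7 distance of 1.57 Å at the product end of the path and an O8-C4 distance of 1.44 Å.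

Next question: how high is the saddle point? The convention: what follows is electronic energy at ωB97M-V/def2-TZVP on geometries from B3LYP-D3(BJ)/def2-SVP in the gas phase wherever nothing else is named, with each barrier counted from the separated molecules. The choice of method matters here, and I want the spread on file: with the saddle point and the minima on both sides kept as optimised at B3LYP-D3(BJ)/def2-SVP, the barrier in electronic energy above the separated molecules in the gas phase comes to -1.3 kcal/mol at B3LYP-D3(BJ)/def2-SVP, 7.4 kcal/mol at B3LYP/6-31G(d), -3.0 kcal/mol at PBE0-D3(BJ)/def2-SVP, 2.0 kcal/mol at PBE0-D3(BJ)/def2-TZVP and 4.3 kcal/mol at ωB97M-V/def2-TZVP. Barrier check: the blind forecast of 10.5 kcal/mol for the barrier in electronic energy above the separated molecules at ωB97M-V/def2-TZVP//B3LYP-D3(BJ)/def2-SVP in the gas phase lies 6.2 kcal/mol over the calculated value. The other end of the path is given by a reaction energy in electronic energy between the separate, relaxed molecules of the two sides at ωB97M-V/def2-TZVP//B3LYP-D3(BJ)/def2-SVP in the gas phase that comes to -34.8 kcal/mol.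

What makes up the barrier at the geometry level? In the split into distortion and interaction, the 14.8 kcal/mol of electronic energy to distort partner A, the 9.4 kcal/mol of electronic energy to distort partner B and the electronic interaction energy of -25.5 kcal/mol between them add up to the barrier of -1.3 kcal/mol in electronic energy above the separated molecules at B3LYP-D3(BJ)/def2-SVP in the gas phase. Between the two partners, the electronic distortion energy of partner A at B3LYP-D3(BJ)/def2-SVP in the gas phase, 14.8 kcal/mol, is larger than that of partner B, 9.4 kcal/mol. On the orbital side, the gap from the HOMO of partner A to the LUMO of partner B at B3LYP-D3(BJ)/def2-SVP, 4.7 eV, is smaller than the gap from the HOMO of partner B to the LUMO of partner A at B3LYP-D3(BJ)/def2-SVP, 7.0 eV.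

Last question: how far along the path does the saddle point sit? One definition to start with: bond orders are Wiberg bond orders in the IAO basis, at B3LYP-D3(BJ)/def2-SVP. Bond by bond, C6-C7 stands at 35% of its change in bond order at the transition state, and O8-C4 stands at 46% of its change in bond order. Over both, on average the two forming bonds stand at 40% of their change in bond order. The calculation also assigns a synchronicity of 0.87 at the transition state. Where that places the saddle point: the blind forecast that the transition state would be early does not hold: this is a central transition state.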